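In `FC(F)(F)c1cc(C(F)(F)F)c[n:9]c1.C[C:7](=[O:5])[O:3][OH:2]>>FC(F)(F)c1cc(C(F)(F)F)c[n+:9]([O-:2])c1.C[C:7]([OH:5])=[O:3]` the ring nitrogen N9 has a ring carbon on each side and nothing else attached. Each trifluoromethyl group sits on a ring carbon next but one to N9, and neither stands directly beside the nitrogen. In the other partner, `C[C:7](=[O:5])[O:3][OH:2]`, O2 carries H2 and is joined to O3. O3 is joined to C7, and C7 carries the methyl group and the double-bonded O5. On the right side of the drawing, O2 sits on N9 in `[O-:2][n+:9]1cc(C(F)(F)F)cc(C(F)(F)F)c1`, and the former H2 sits on O5 in `CC(=O)O`.

The step drawn here, read from left to right, is an oxidation of a pyridine at nitrogen to its N-oxide by a peracid.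

Two bonds form, N9-O2 and H2-O5, and two break, O2-H2 and O2-O3. At C7, the drawing has C7-O5 drop to a single bond and O3-C7 rise to a double bond.

From the structures the forecaster reasoned that the lone pair of N9 would attack O2 and break O2-O3. The forecaster argued that the trifluoromethyl groups would pull density out of the ring and make N9 a weak nucleophile. It expected the barrier to be higher than for a simple pyridine because the nucleophile would be deactivated. The forecaster reasoned that breaking O2-O3 would be the main electronic work of the step. It thought that H2 would stay on O2 until O3 had gained negative charge, and that O2-H2 would change after O2-O3. The forecaster pictured two stages on the path: oxygen transfer, then proton relocation. The forecaster judged that the weak nucleophile would place the transition state near the middle of the path.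

Now for the path, starting from the reactant end. Unless something else is named, an energy here is an electronic energy at B3LYP-D3(BJ)/def2-SVP in the gas phase and a barrier is counted from the complex of the two partners. The charges are IAO charges and the bond orders are of Wiberg's kind, in the IAO basis.

Start with O2 and the bonds on either side of it: at 28% of the stretch of the path in which the bonds change, the electronic energy at B3LYP-D3(BJ)/def2-SVP in the gas phase is 24.8 kcal/mol above the complex of the two partners, with N9-O2 at 1.97 Å (bond order 0.26), H2-O5 at 1.61 Å (0.15), O2-H2 at 1.00 Å (0.71), O2-O3 at 1.70 Å (0.69).

Where does the transition state lie? The transition state lies at 53% of the stretch of the path in which the bonds change. The blind forecast that the transition state would be central does not hold: early or late is judged here by the bond orders: on average the four forming and breaking bonds have come 35% of their way at the transition state (early under 40%, late over 60%), which makes it early; the place on the way, in per cent of the stretch, is a second measure.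

How high does it stand? The calculation arrives at a barrier that comes to 34.9 kcal/mol above the complex of the two partners, in electronic energy at ωB97M-V/def2-TZVP//B3LYP-D3(BJ)/def2-SVP in the gas phase. The path itself has a barrier that comes to 29.3 kcal/mol above the complex of the two partners, in electronic energy at B3LYP-D3(BJ)/def2-SVP in the gas phase. The blind forecast of 24.0 kcal/mol for the barrier in electronic energy above the complex of the two partners at B3LYP-D3(BJ)/def2-SVP in the gas phase was 5.3 kcal/mol too low.

Do O2-O3 and O2-H2 change together or one after the other? The blind forecast that O2-O3 would change before O2-H2 along the path holds: along the path O2-H2 lags behind O2-O3. For these two bonds, O2-O3 is half changed at 47% of the stretch of the path in which the bonds change, and O2-H2 is half changed at 82% of that stretch. For the new bond to H2, along the path H2-O5 lags behind O2-O3. On the shape of the path, the blind forecast that the path would run in two stages does not hold: the path has a single stage.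

Move on to H2 and its two oxygens: at 97% of the stretch of the path in which the bonds change, the electronic energy at B3LYP-D3(BJ)/def2-SVP in the gas phase is 0.7 kcal/mol above the complex of the two partners, with N9-O2 at 1.41 Å (bond order 1.12), H2-O5 at 1.02 Å (0.67), O2-H2 at 1.51 Å (0.19), O2-O3 at 2.25 Å (0.03).

The point at 97% of that stretch is not the path's end: its energy stands 28.5 kcal/mol above the minimum at the product end of the path. The calculation closes with a reaction energy that comes to -27.8 kcal/mol between the minima at the two ends of the path, in electronic energy at B3LYP-D3(BJ)/def2-SVP in the gas phase.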